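The 3-chlorophenyl member: `C/[C:8](=[CH:9]/[C:7](C(F)(F)F)=[O:2])[O:4][C:3](=O)c1cccc(Cl)c1>>C[C:8](/[CH:9]=[C:7](/C(F)(F)F)[O:2][C:3](=O)c1cccc(Cl)c1)=[O:4]`

The 2-fluorophenyl member: `C/[C:8](=[CH:9]/[C:7](C(F)(F)F)=[O:2])[O:4][C:3](=O)c1ccccc1F>>C[C:8](/[CH:9]=[C:7](/C(F)(F)F)[O:2][C:3](=O)c1ccccc1F)=[O:4]`

As drawn, from left to right, either reaction is a 1,5-shift of an acyl group between the two oxygens of an enol ester of a 1,3-dicarbonyl compound.

Same in both members: the five-atom chain O2, C7, C9, C8, O4. C7 is a carbonyl carbon, with O2 as its oxygen and a trifluoromethyl group on it. C9 carries one hydrogen and links C7 to C8. C8 has a methyl group, a double bond to C9 and a single bond to O4. O4 is the ester oxygen, tied to the acyl carbon C3, which has its own carbonyl oxygen. So each reactant is a trifluoromethyl ketone with an enol ester at the other end of the chain.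

Bond changes, same for both: O2-C3 forms and O4-C3 breaks, which carries the acyl group from one end of the chain to the other. Inside the chain, C8-O4 and C7-C9 each rise to a double bond, while O2-C7 and C9-C8 each drop to a single bond.

The one change between members is the ring bound directly to C3, the atom that gains one bond and loses one. Counting from the ring carbon on C3, the 3-chlorophenyl member has chlorine at ring position three. The 2-fluorophenyl member has fluorine at ring position two, on the neighbouring ring carbon.

Each product is an isomer of its reactant: O4 is now the oxygen of a methyl ketone, and C7 is the enol carbon, bearing the trifluoromethyl group and the ester oxygen O2.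

One set of geometries, from B3LYP-D3(BJ)/def2-SVP, serves both kinds of energy, and the harmonic frequencies come from there too; a barrier means, for both members, the height above the reactant at its lowest located minimum; the numbers compared are barriers at B3LYP-D3(BJ)/def2-SVP in the gas phase; gaps of 1.0 kcal/mol or less are left uncalled; a zero-point-corrected energy holds the electronic energy and the zero-point energy of the harmonic vibrations.

The 3-chlorophenyl member's barrier stands at 15.8 kcal/mol and the 2-fluorophenyl member's at 13.8 kcal/mol in electronic energy: the 2-fluorophenyl member has the lower one, by 2.0 kcal/mol.

In the zero-point-corrected energy the calculation gives 14.9 kcal/mol for the 3-chlorophenyl member and 13.0 kcal/mol for the 2-fluorophenyl member, a gap of 1.9 kcal/mol with the 2-fluorophenyl member as the lower.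

Between electronic energy and the zero-point-corrected energy the two barriers move by -0.9 kcal/mol (the 3-chlorophenyl member) and -0.8 kcal/mol (the 2-fluorophenyl member); the gap between the two, counted as the 2-fluorophenyl member's barrier less the 3-chlorophenyl member's, changes from -2.0 kcal/mol to -1.9 kcal/mol, by 0.1 kcal/mol.

For the 311 pairs counted in this class, which 235 reactions make up, a single barrier moves by a median of 0.6 kcal/mol, the gap of a pair by a median of 0.2 kcal/mol, signs left aside; eight of ten gaps keep within 0.3 kcal/mol; counted over the 175 pairs whose gap is called in electronic energy: the same order in the zero-point-corrected energy in 168, the other order in none, too close to call in 7; this pair is one of those counted.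

Where a further pair of the class comes in, the estimate of the gap in the zero-point-corrected energy is the gap in electronic energy, to within 0.3 kcal/mol in eight cases of ten; a barrier by itself moves by 0.6 kcal/mol in the median, at least twice as far as a gap (0.2 kcal/mol); how true the harmonic treatment is lies outside these numbers.

For this pair the gap's move is 0.1 kcal/mol: within the 0.3 kcal/mol of eight in ten; and the order stands: the lower barrier is the 2-fluorophenyl member's in electronic energy and in the zero-point-corrected energy.

How often such an estimate holds was counted on some computed cases of the class; for further cases it may hold less often.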